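Here is the reaction as drawn, `C1OC[CH:2]1[C:7]#[N:9]>>C1OC[CH:2]1[N+:9]#[C-:7]`, and you begin with what sits on the reacting atoms: C2 is a ring carbon that bears one hydrogen and the cyano group, made up of C7 and N9. In this step a carbon-nitrogen bond forms and a carbon-carbon bond breaks; the steps of its class, steps that start from one molecule, taken from two public data sets and computed anew, all share this pattern of bonds between the same elements. Membership goes by the changing bonds and by which of them share an atom, not by what else the molecule bears; the largest member has 10 non-hydrogen atoms.

What kind of ring holds C2? Count round it and you reach four members, three carbons and one oxygen: a methylene group stands on either side of C2, and the oxygen links those two methylene groups. Now look at the cyano group in `C1OC[CH:2]1[C:7]#[N:9]`. It is attached through its carbon, C7, and N9 is its terminal atom, joined to C7 by a triple bond and to nothing else. Which bonds must you change to get from the left side to the right? There are two: the C7-C2 bond breaks and the new N9-C2 bond forms. And what is new in `C1OC[CH:2]1[N+:9]#[C-:7]`? C2 now bears nitrogen where it bore carbon. N9 is bonded to both C2 and C7 and carries a formal positive charge, while C7 has become the terminal atom, bonded to N9 alone and carrying a formal negative charge.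

Counted from the minimum at the reactant end of the path: electronic energies, gas phase, geometries from B3LYP-D3(BJ)/def2-SVP throughout. The barrier of this step: 64.5 kcal/mol at B3LYP/def2-SVP; 64.1 kcal/mol at B3LYP-D3(BJ)/def2-SVP; the move, -0.4 kcal/mol. In its class, 297 steps computed alike, the same change comes to -0.3 kcal/mol in the median and to between -1.0 kcal/mol and +0.4 kcal/mol in eight of ten: this step lies inside that span. The class's median move is small, -0.3 kcal/mol, so it is the allowance that counts; what carries over to a next step computed alike is the barrier at B3LYP/def2-SVP plus the class's median, with an allowance of 0.7 kcal/mol, as an estimate of the barrier at B3LYP-D3(BJ)/def2-SVP: of the steps counted, eight of ten or more bear that out. Left as it stands, this step's 64.5 kcal/mol at B3LYP/def2-SVP lies 0.4 kcal/mol from its barrier at B3LYP-D3(BJ)/def2-SVP; the sum with the median, 64.2 kcal/mol, is 0.1 kcal/mol off, within the allowance. This step is one of the 297 steps counted.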